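`Fc1ccccc1[C:2]#[N+:4][S-:3].C[C:5]#[C:7]C(F)(F)F>>C[c:5]1[c:2](-c2ccccc2F)[n:4][s:3][c:7]1C(F)(F)F`

`COC(=O)C[C:2]#[N+:4][S-:3].C[C:5]#[C:7]C(F)(F)F>>COC(=O)C[c:2]1[n:4][s:3][c:7](C(F)(F)F)[c:5]1C`

One class holds both reactions shown: taken from left to right as drawn, either one is a 1,3-dipolar cycloaddition of a nitrile sulfide to an alkyne.

Same in both: the alkyne on the left-hand side, with a methyl group on C5 and a trifluoromethyl group on C7, and the three-atom chain C2, N4, S3 of its partner, drawn with a triple bond from C2 to N4, a positive charge on N4 and a negative charge on S3. In the 2-fluorophenyl member and in the (methoxycarbonyl)methyl member alike, two molecules stand on the left-hand side and one on the right-hand side.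

That one molecule is uncharged as drawn and is built on a five-membered ring of three carbons, one nitrogen and one sulfur. Going round the ring: C2, N4, S3, C7, C5, and back to C2. The new bonds are C2-C5 and S3-C7. No bond between labelled atoms is gone outright: C2-N4 and C5-C7, drawn triple on the left-hand side, are ring bonds on the right-hand side.

The changed group is the one on C2, an atom whose bonds change. It sits directly on that atom on both sides: at the end of the chain on the left, and on the ring carbon between N4 and C5 on the right. In the 2-fluorophenyl member it is a benzene ring joined through one ring carbon, with fluorine on the neighbouring ring carbon. In the (methoxycarbonyl)methyl member it is a methylene carbon carrying a methyl ester group. The fluorine and the ester group lie further off, beyond the atom bound to C2.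

One definition serves both members: right-hand side less left-hand side, taken between the separate, relaxed molecules of the two sides; structures are not part of the comparison: reactants and products are those of B3LYP-D3(BJ)/def2-SVP, and so are the harmonic frequencies; only the kind of energy changes; level and medium stay B3LYP-D3(BJ)/def2-SVP and the gas phase; lower means further towards the negative; at 1.0 kcal/mol or less apart, two reaction energies are too close to call; in the zero-point-corrected energy each molecule's electronic energy is raised by the zero-point energy of its harmonic vibrations.

In electronic energy the 2-fluorophenyl member shows a reaction energy of -78.9 kcal/mol, the (methoxycarbonyl)methyl member one of -83.9 kcal/mol; the (methoxycarbonyl)methyl member's reaction energy is the lower of the two, by 5.0 kcal/mol.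

The 2-fluorophenyl member has a reaction energy of -75.2 kcal/mol in the zero-point-corrected energy, the (methoxycarbonyl)methyl member one of -79.9 kcal/mol, so that the (methoxycarbonyl)methyl member lies 4.7 kcal/mol lower.

The difference, the (methoxycarbonyl)methyl member's reaction energy less the 2-fluorophenyl member's, is itself a reaction energy: that of a formal exchange, the (methoxycarbonyl)methyl member's reaction run forwards and the 2-fluorophenyl member's run backwards.

On going from electronic energy to the zero-point-corrected energy the reaction energy of the 2-fluorophenyl member shifts by +3.7 kcal/mol, the one of the (methoxycarbonyl)methyl member by +4.0 kcal/mol; the difference reads -5.0 kcal/mol in electronic energy and -4.7 kcal/mol in the zero-point-corrected energy and so changes by 0.3 kcal/mol.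

Within the class (363 counted pairs from 281 reactions), 0.1 kcal/mol is the median size of a difference's change, 4.0 kcal/mol that of a reaction energy's shift; in eight pairs out of ten the change is 0.3 kcal/mol or less; for the 186 pairs that can be ranked in electronic energy, the ranking in the zero-point-corrected energy is the same in 178, reversed in none and too close to call in 8; this pair is part of that count.

If a further pair from the class is to be judged, no correction is applied: the difference in electronic energy is taken over in the zero-point-corrected energy, and eight times out of ten that misses by 0.3 kcal/mol or less; in 178 of the 186 ranked pairs the lower member stays the same; for a single reaction energy the median shift is 4.0 kcal/mol, two times the difference's 0.1 kcal/mol or more; agreement between the two settings is counted; the accuracy of the harmonic treatment is a separate matter.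

For this pair the rule is off by 0.3 kcal/mol, a miss within the 0.3 kcal/mol that covers eight pairs in ten; and the (methoxycarbonyl)methyl member keeps the lower reaction energy from electronic energy to the zero-point-corrected energy.

How often such an estimate holds was counted on some computed cases of the class; for further cases it may hold less often.

With the geometries unchanged, a better level, ωB97M-V/def2-TZVP, gives electronic reaction energies of -86.9 kcal/mol for the 2-fluorophenyl member and -89.8 kcal/mol for the (methoxycarbonyl)methyl member.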